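What sits on the reacting atoms? The step as drawn is `c1cncc([C:5](/[CH:6]=[CH:7]/COC[CH:8]=[CH2:4])=[CH2:9])c1>>c1cncc([C:5]2=[CH:6][C@@H:7]3COC[C@H:8]3[CH2:4][CH2:9]2)c1`. C5 carries the pyridine ring, and C6 next to it carries just a hydrogen. C9 and C4 are methylene ends. C7 and C8 each carry a methylene group, and these two methylene groups are joined through the ether oxygen. As drawn, from left to right, this step is an intramolecular Diels-Alder reaction. Two bonds form, C7-C8 and C9-C4. C6-C5 rises to a double bond. C7-C6 drops to a single bond, C5-C9 drops to a single bond and C8-C4 drops to a single bond. The drawn product has a six-membered carbon ring fused to a five-membered ring that contains the oxygen.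

What has to be known about this step? How high is the barrier, what is the reaction energy, and how far do those numbers differ from level to level? The saddle point and the minima on both sides were optimised at B3LYP-D3(BJ)/def2-SVP, and every other level here is a single point on those geometries. What follows is electronic energy at B3LYP-D3(BJ)/def2-SVP in the gas phase wherever nothing else is named, with each barrier counted from the reactant at its lowest located minimum.

The starting number is a barrier in electronic energy above the reactant at its lowest located minimum at B3LYP-D3(BJ)/def2-SVP in the gas phase that comes to 21.1 kcal/mol. What does a change of basis set alone give? On those same geometries there is a barrier in electronic energy above the reactant at its lowest located minimum at B3LYP-D3(BJ)/6-31G(d)//B3LYP-D3(BJ)/def2-SVP in the gas phase that comes to 21.3 kcal/mol. And a second functional on the first basis set? Here the calculation has a barrier in electronic energy above the reactant at its lowest located minimum at PBE0-D3(BJ)/def2-SVP//B3LYP-D3(BJ)/def2-SVP in the gas phase that comes to 18.8 kcal/mol. Two levels share a third functional, one basis set after another. The first of them brings a barrier in electronic energy above the reactant at its lowest located minimum at M06-2X/6-31G(d)//B3LYP-D3(BJ)/def2-SVP in the gas phase that comes to 23.7 kcal/mol. The second brings a barrier in electronic energy above the reactant at its lowest located minimum at M06-2X/6-311+G(d,p)//B3LYP-D3(BJ)/def2-SVP in the gas phase that comes to 25.4 kcal/mol. What remains is a fourth functional with a basis set of its own, and on those same geometries it brings a barrier in electronic energy above the reactant at its lowest located minimum at ωB97X-D/def2-TZVP//B3LYP-D3(BJ)/def2-SVP in the gas phase that comes to 27.5 kcal/mol.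

Now the reaction energies, in the same order of levels. The calculation begins with a -34.9 kcal/mol reaction energy in electronic energy between the separate, relaxed molecules of the two sides at B3LYP-D3(BJ)/def2-SVP in the gas phase. The change of basis set alone brings a -34.4 kcal/mol reaction energy in electronic energy between the separate, relaxed molecules of the two sides at B3LYP-D3(BJ)/6-31G(d)//B3LYP-D3(BJ)/def2-SVP in the gas phase. The second functional brings a -45.9 kcal/mol reaction energy in electronic energy between the separate, relaxed molecules of the two sides at PBE0-D3(BJ)/def2-SVP//B3LYP-D3(BJ)/def2-SVP in the gas phase. The third functional brings a -39.8 kcal/mol reaction energy in electronic energy between the separate, relaxed molecules of the two sides at M06-2X/6-31G(d)//B3LYP-D3(BJ)/def2-SVP in the gas phase. With its second basis set comes a -35.2 kcal/mol reaction energy in electronic energy between the separate, relaxed molecules of the two sides at M06-2X/6-311+G(d,p)//B3LYP-D3(BJ)/def2-SVP in the gas phase. The fourth functional brings a -36.8 kcal/mol reaction energy in electronic energy between the separate, relaxed molecules of the two sides at ωB97X-D/def2-TZVP//B3LYP-D3(BJ)/def2-SVP in the gas phase.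

How large is the shift in the barrier at each of these levels, counted against the geometry's own level? Taking the basis set alone, in electronic energy in the gas phase, the change from B3LYP-D3(BJ)/def2-SVP to B3LYP-D3(BJ)/6-31G(d)//B3LYP-D3(BJ)/def2-SVP moves the barrier, counted from the reactant at its lowest located minimum, by 0.2 kcal/mol, which counts as about the same. Taking the second functional, in electronic energy in the gas phase, the change from B3LYP-D3(BJ)/def2-SVP to PBE0-D3(BJ)/def2-SVP//B3LYP-D3(BJ)/def2-SVP lowers the barrier, counted from the reactant at its lowest located minimum, by 2.3 kcal/mol. With the third functional and its first basis set, in electronic energy in the gas phase, the change from B3LYP-D3(BJ)/def2-SVP to M06-2X/6-31G(d)//B3LYP-D3(BJ)/def2-SVP raises the barrier, counted from the reactant at its lowest located minimum, by 2.6 kcal/mol. With its second basis set, in electronic energy in the gas phase, the change from B3LYP-D3(BJ)/def2-SVP to M06-2X/6-311+G(d,p)//B3LYP-D3(BJ)/def2-SVP raises the barrier, counted from the reactant at its lowest located minimum, by 4.3 kcal/mol. For the fourth functional, in electronic energy in the gas phase, the change from B3LYP-D3(BJ)/def2-SVP to ωB97X-D/def2-TZVP//B3LYP-D3(BJ)/def2-SVP raises the barrier, counted from the reactant at its lowest located minimum, by 6.4 kcal/mol.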